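How high is the barrier of the step `Br[c:6]1[cH:3][cH:4]o[cH:5]1.FC(F)[CH:7]=[O:8]>>FC(F)[C@@H:7]1[C@H:5]2O[C@H:4]([CH:3]=[C:6]2Br)[O:8]1`, and how far does that number differ from level to level?

At the saddle point the reacting atoms form a ring of six atoms, C5, C6, C3, C4, O8 and C7, and the transition state is endo. The step drawn here, read from left to right, is a hetero-Diels-Alder reaction of a diene with a heterodienophile. The furan contributes the four carbons C5, C6, C3 and C4, and the aldehyde contributes C7 and O8. Two bonds form: C5-C7 and C4-O8. In the drawn structures C6-C3 rises to a double bond, while C5-C6, C3-C4 and C7-O8 each drop to a single bond. The furan oxygen stays bonded to C4 and C5 and becomes a bridge between them. The bromine stays on C6, and the difluoromethyl group stays on C7.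

The saddle point and the minima on both sides were optimised at B3LYP-D3(BJ)/def2-SVP, and each other level is a single point on those geometries. Three questions are open. How high does the saddle point stand at each level? What is the energy of the step from one side to the other? How large is each shift against the geometry's own level?

What follows is electronic energy at B3LYP-D3(BJ)/def2-SVP in the gas phase, with each barrier counted from the separated molecules, wherever nothing else is named. The geometry's own level places the step at a barrier that comes to 14.6 kcal/mol above the separated molecules, in electronic energy at B3LYP-D3(BJ)/def2-SVP in the gas phase. The next single point gives a barrier that comes to 13.4 kcal/mol above the separated molecules, in electronic energy at B3LYP-D3(BJ)/6-31G(d)//B3LYP-D3(BJ)/def2-SVP in the gas phase. The remaining single point yields a barrier that comes to 17.3 kcal/mol above the separated molecules, in electronic energy at ωB97M-V/def2-TZVP//B3LYP-D3(BJ)/def2-SVP in the gas phase.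

Now the two ends of the step. The geometry's own level assigns it a reaction energy of -2.8 kcal/mol between the separate, relaxed molecules of the two sides, in electronic energy at B3LYP-D3(BJ)/def2-SVP in the gas phase. The next single point assigns it a reaction energy of -4.9 kcal/mol between the separate, relaxed molecules of the two sides, in electronic energy at B3LYP-D3(BJ)/6-31G(d)//B3LYP-D3(BJ)/def2-SVP in the gas phase. The remaining single point assigns it a reaction energy of -6.0 kcal/mol between the separate, relaxed molecules of the two sides, in electronic energy at ωB97M-V/def2-TZVP//B3LYP-D3(BJ)/def2-SVP in the gas phase.

That leaves the shifts in the barrier, taken in the same order of levels. From B3LYP-D3(BJ)/def2-SVP to B3LYP-D3(BJ)/6-31G(d)//B3LYP-D3(BJ)/def2-SVP the barrier, counted from the separated molecules, falls by 1.2 kcal/mol; both barriers are in electronic energy in the gas phase. For the remaining level, from B3LYP-D3(BJ)/def2-SVP to ωB97M-V/def2-TZVP//B3LYP-D3(BJ)/def2-SVP the barrier, counted from the separated molecules, rises by 2.7 kcal/mol; both barriers are in electronic energy in the gas phase.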